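Three groups meet in this step. In `Cl[C:9]([CH:4]=[C:10]=[O:8])=[O:1]`, C9 is the carbon of an acid chloride group: it bears the chlorine, is doubly bonded to O1 and is singly bonded to C4. C4 carries one hydrogen and is doubly bonded to C10, and C10 is doubly bonded to O8, which places a ketene unit directly on the acid chloride carbon. In `C[C:2](c1cc(F)cc(F)c1)=[O:5]`, the ketone carbon C2 is doubly bonded to O5 and carries a methyl group and a phenyl ring; that ring bears two fluorine atoms, each meta to the attachment point of C2. The reaction as drawn is `Cl[C:9]([CH:4]=[C:10]=[O:8])=[O:1].C[C:2](c1cc(F)cc(F)c1)=[O:5]>>C[C@:2]1(c2cc(F)cc(F)c2)[O:1][C:9](Cl)=[CH:4][C:10](=[O:8])[O:5]1`.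

The product `C[C@@:2]1(c2cc(F)cc(F)c2)[O:5][C:10](=[O:8])[CH:4]=[C:9](Cl)[O:1]1` contains a new six-membered ring of two oxygen atoms and four carbon atoms. Going round it from C2, the ring atoms are O1, C9, C4, C10 and O5. Each new bond joins an oxygen of one partner to a carbon of the other: O1-C2 forms between the acid chloride oxygen and the ketone carbon, and C10-O5 forms between the ketene carbon and the ketone oxygen. No atom is lost. O1-C9 and C2-O5 each drop to a single bond. C4-C10 drops to a single bond and C9-C4 rises to a double bond, which moves the carbon-carbon double bond to the other side of C4. C9 keeps its chlorine, and C10 keeps O8 as the carbonyl oxygen of a ring ester group. C2 ends with four single bonds, to the methyl group, the aryl ring, O1 and O5, and is a stereocentre in the product.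

No structure was relaxed in a solvent: each number there rests on single points at the gas-phase geometries and is set against the gas phase; energies are electronic, at B3LYP-D3(BJ)/def2-SVP, the barrier counted from the complex of the two partners; 0.5 kcal/mol or less counts as about the same. For this step the calculation gives a barrier of 8.9 kcal/mol in the gas phase. For acetonitrile, the conductor-like model raises the barrier by 0.9 kcal/mol; SMD raises it by 0.4 kcal/mol: the second counts as about the same as in the gas phase. For toluene, the conductor-like model raises the barrier by 0.5 kcal/mol; SMD leaves it unchanged to the tenth of a kcal/mol: both count as about the same as in the gas phase. Between the two solvents in the conductor-like model the barrier differs by 0.4 kcal/mol, which counts as about the same. The charges are IAO charges. The labelled atoms are O1 and C9 of the acid chloride group, C4, C10 and O8 of the ketene unit, and C2 and O5 of the ketone group; at them O1-C2 and C10-O5 form, C9-C4 rises to a double bond, and O1-C9, C4-C10 and C2-O5 each drop to a single bond. Signs aside, the labelled atoms bear 0.12 e more charge at the transition state than at the reactant end of the path. Of every 100 steps computed alike whose labelled atoms bear over 0.10 e more charge, signs aside, at the transition state, acetonitrile in the conductor-like model lowers the barrier in 62, leaves it about the same in 21 and raises it in 17: this step is one of the 17 with the higher barrier; in SMD acetonitrile leaves this step's barrier about the same.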